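Look at what is drawn: `COC(=O)[N-:6]/[N+:4](C)=[N:7]/C.COC(=O)[CH:8]=[CH2:3]>>COC(=O)[N:6]1[N:4](C)[N:7](C)[C@H:8](C(=O)OC)[CH2:3]1`. Take the nitrogen chain `COC(=O)[N-:6]/[N+:4](C)=[N:7]/C` on its own. You find N6 with the formal negative charge and an ester group, N4 with the formal positive charge and a methyl group, and N7 at the far end with a methyl group of its own. The partner is `COC(=O)[CH:8]=[CH2:3]`: C8 bears an ester group, and C3 is a bare methylene end. N7-C8 and N6-C3 form, while N7-N4 and C8-C3 drop to single bonds. The product `COC(=O)[C@@H]1CN(C(=O)OC)N(C)N1C` holds a five-membered ring with three nitrogens in a row.

Now make the one change. Replace the ester group on C8 by a methyl group, and the partner becomes `C[CH:8]=[CH2:3]`. The change sits directly on C8, an atom that takes on a new bond.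

What would you expect from the structures alone? The forecaster reasoned that this nitrogen chain should react fastest with an alkene whose empty orbital lies low. The forecaster expected the ester group to lower that orbital strongly and to extend the conjugated system. It reasoned that the methyl group would do nothing for that orbital. The forecaster thought the pairing of N6 with C3 might blunt the advantage somewhat, but it judged that the ester group should outweigh this. The forecaster concluded that the methoxycarbonyl member would have the lower barrier and guessed how wide the gap would be.

Barriers are counted from the separated molecules; unless something else is named they are given in electronic energy, in the gas phase, at ωB97M-V/def2-TZVP//B3LYP-D3(BJ)/def2-SVP. Each member's transition state is the endo one; the exo paths are not compared here. On the direction of the effect: the blind forecast that the methoxycarbonyl member would have the lower barrier holds: the barrier in electronic energy above the separated molecules at ωB97M-V/def2-TZVP//B3LYP-D3(BJ)/def2-SVP in the gas phase for the methoxycarbonyl member, 2.6 kcal/mol, is lower than that for the methyl member, 14.2 kcal/mol. The blind forecast of 4.0 kcal/mol for the gap by which the methoxycarbonyl member would lie below the other, both barriers taken in electronic energy above the separated molecules at ωB97M-V/def2-TZVP//B3LYP-D3(BJ)/def2-SVP in the gas phase, came out 7.6 kcal/mol too small. Set side by side, the barrier in electronic energy above the separated molecules at ωB97M-V/def2-TZVP//B3LYP-D3(BJ)/def2-SVP in the gas phase of the methyl member lies 11.6 kcal/mol above that of the methoxycarbonyl member.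

So go to the transition states. By bond order is meant the Wiberg bond order in the IAO basis, by charge the IAO charge, at B3LYP-D3(BJ)/def2-SVP. Where on the path do you stand? The transition state is early in both members.

Ask next about the two forming bonds: N7-C8 on the changed carbon and N6-C3 on the methylene end. At the transition state of the methoxycarbonyl member, N6-C3 is further along than N7-C8. At the transition state of the methyl member, N6-C3 and N7-C8 are about equally far along. How evenly do they change? The synchronicity at the transition state of the methyl member, 0.97, is larger than that at the transition state of the methoxycarbonyl member, 0.67. The two members are about the same in the mean share of their change in bond order that the two forming bonds have made and the charge on N6, all at the transition state.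

Where does each reaction end? The reaction energy in electronic energy between the separate, relaxed molecules of the two sides at ωB97M-V/def2-TZVP//B3LYP-D3(BJ)/def2-SVP in the gas phase for the methoxycarbonyl member, -43.7 kcal/mol, is higher than that for the methyl member, -49.1 kcal/mol.

Now turn to the charges, and begin with the changed carbon. In the calculation, the charge on C8 at the transition state of the methoxycarbonyl member, -0.24 e, is more negative than that at the transition state of the methyl member, -0.13 e. What about its new partner? The charge on N7 at the transition state of the methyl member, -0.19 e, is more negative than that at the transition state of the methoxycarbonyl member, -0.16 e. At the methylene end, the charge on C3 at the transition state of the methoxycarbonyl member, -0.17 e, is more positive than that at the transition state of the methyl member, -0.22 e.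

Does the charge on C3 go along with the barrier in this pair?

In this pair the lower barrier in electronic energy above the separated molecules at ωB97M-V/def2-TZVP//B3LYP-D3(BJ)/def2-SVP in the gas phase goes with the less negative charge on C3 at the transition state.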